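`COC/[N:2]=[CH:8]/[C:7]1=[C:6]([CH3:4])CCCC1`

On the left of the arrow, C4 is a methyl group on the ring carbon C6, and H4 is one of its hydrogens. C6 is doubly bonded to C7, the ring carbon that bears the imine carbon C8. C8 is doubly bonded to the nitrogen N2, and N2 bears a methoxymethyl group.

Drawn with labels on the reacting atoms, the step is `COC/[N:2]=[CH:8]/[C:7]1=[C:6]([CH3:4])CCCC1>>COC[NH:2]/[CH:8]=[C:7]1/CCCC[C:6]1=[CH2:4]`.

As drawn, from left to right, this step is a [1,5] sigmatropic shift of hydrogen from a methyl group, cis to the imine carbon and facing the lone pair of nitrogen, to the nitrogen of a 1-azadiene, giving a dienamine.

What changes across the arrow? H4-N2 forms and H4-C4 breaks. In the same step C4-C6 rises to a double bond, C7-C8 rises to a double bond, C6-C7 drops to a single bond and C8-N2 drops to a single bond. On the right, C6 carries a methylene end, and N2 bears the former H4 beside the methoxymethyl group.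

From the structures one would expect H4 to cross from C4 to N2 in a single cyclic flow of electrons. The forecaster reasoned that the breaking bond and the forming bond would change together, with the hydrogen roughly midway at the saddle point. It expected a path of one stage, with no intermediate and no hidden shoulder. The forecaster judged that the step should be close to thermoneutral; that should keep the transition state central. It reasoned that nitrogen should accept hydrogen better than carbon; it also thought that a strong carbon-hydrogen bond would keep the barrier large.

Charges are IAO charges and bond orders are Wiberg bond orders in the IAO basis. Unless the sentence names something else, read every energy as electronic energy at B3LYP-D3(BJ)/def2-SVP in the gas phase and every barrier as measured from the minimum at the reactant end of the path.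

The two bonds to watch on the climb are H4-N2 and H4-C4. The point at 24% of the stretch of the path in which the bonds change has an electronic energy at B3LYP-D3(BJ)/def2-SVP in the gas phase of 16.1 kcal/mol above the minimum at the reactant end of the path, with 1.68 Å for H4-N2 (bond order 0.12), 1.12 Å for H4-C4 (0.80).

Where does the transition state lie? The transition state lies at 45% of the stretch of the path in which the bonds change. The blind forecast that the transition state would be central holds: early or late is judged here by the bond orders: on average the two forming and breaking bonds have come 51% of their way at the transition state (early under 40%, late over 60%), which makes it central; the place on the way, in per cent of the stretch, is a second measure.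

How high does that transition state stand? The calculation gives a barrier of 29.1 kcal/mol at ωB97M-V/def2-TZVP//B3LYP-D3(BJ)/def2-SVP in the gas phase, in electronic energy, above the minimum at the reactant end of the path. On the path itself the figure is a barrier of 25.0 kcal/mol at B3LYP-D3(BJ)/def2-SVP in the gas phase, in electronic energy, above the minimum at the reactant end of the path. The blind forecast of 36.0 kcal/mol for the barrier in electronic energy above the minimum at the reactant end of the path at B3LYP-D3(BJ)/def2-SVP in the gas phase was 11.0 kcal/mol too high.

Do the two bonds change together or one after the other? H4-N2 has made half of its change by 46% of the stretch of the path in which the bonds change, and H4-C4 has made half of its change by 44% of that stretch. Concerning their sequence, the blind forecast that the two bonds would change together along the path is left without a verdict here.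

And the shape of the path? The forecast that the path would run in one stage holds: along the path the bonds change in one stage.

The descent comes next, and the atoms to read there are again H4, N2 and C4. The point at 96% of the stretch of the path in which the bonds change has an electronic energy at B3LYP-D3(BJ)/def2-SVP in the gas phase of 8.8 kcal/mol above the minimum at the reactant end of the path, with 1.02 Å for H4-N2 (bond order 0.83), 1.91 Å for H4-C4 (0.06).

The path goes on beyond the point at 96% of that stretch: the energy there is still 8.0 kcal/mol above the minimum at the product end of the path. The step has a 0.8 kcal/mol reaction energy at B3LYP-D3(BJ)/def2-SVP in the gas phase, in electronic energy, between the minima at the two ends of the path.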